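`Clc1ccccc1[C@H:2]1[CH:7]=[CH:9][CH2:6]1>>Clc1ccccc1/[CH:2]=[CH:7]/[CH:9]=[CH2:6]`

`CC(C)(C)O[C@H:2]1[CH:7]=[CH:9][CH2:6]1>>CC(C)(C)O/[CH:2]=[CH:7]/[CH:9]=[CH2:6]`

The two reactions drawn here belong to one class: read from left to right, each is an electrocyclic ring opening of a cyclobutene.

Common to the 2-chlorophenyl member and the tert-butoxy member is a ring of four carbon atoms holding one double bond and one substituent. Within that ring, C7 and C9 carry the double bond, C6 is a methylene carbon, and C2, a stereocentre with one hydrogen, is bonded to both C7 and C6. In both reactions the bond that breaks is C2-C6, and the ring opens there; no new bond joins atoms that were apart. C2-C7 rises to a double bond, C9-C6 rises to a double bond, and C7-C9 drops to a single bond. The one group that differs sits on C2, an end of the breaking bond. In the 2-chlorophenyl member it is a benzene ring attached through carbon, with a chlorine atom on the ring carbon next to the point of attachment. In the tert-butoxy member it is an oxygen atom bonded to C2 and to a carbon bearing three methyl groups. Each product is an open chain of C2, C7, C9 and C6 with a methylene end at C6 and the group on C2 at the other end, drawn trans to C9 across C2-C7.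

The two barriers have the same kind of zero: the reactant at its lowest located minimum; a gap is called only where it is larger than 1.0 kcal/mol; the energies in both media rest on the geometries optimised in the gas phase; the barriers are given in electronic energy, all of them at B3LYP-D3(BJ)/def2-SVP. For the 2-chlorophenyl member the barrier in the gas phase is 28.0 kcal/mol, for the tert-butoxy member it is 23.4 kcal/mol; the gap is 4.6 kcal/mol, and the lower barrier is the tert-butoxy member's. In a conductor-like polarizable continuum model of acetonitrile, the 2-chlorophenyl member has a barrier of 28.0 kcal/mol and the tert-butoxy member one of 23.2 kcal/mol; between the two lies a gap of 4.8 kcal/mol, the tert-butoxy member being the lower. Going from the gas phase to the conductor-like model of acetonitrile, the barrier of the 2-chlorophenyl member moves by 0.0 kcal/mol, that of the tert-butoxy member by -0.2 kcal/mol; taken as the tert-butoxy member's barrier less the 2-chlorophenyl member's, the gap is -4.6 kcal/mol in the gas phase and -4.8 kcal/mol in the conductor-like model of acetonitrile, a move of 0.2 kcal/mol. Over 177 counted pairs, made of 120 reactions of this class, the same change of medium moves a barrier by 0.2 kcal/mol in the median and a pair's gap by 0.2 kcal/mol, sizes without sign; eight of ten gaps move by 0.4 kcal/mol or less; among the 110 pairs with a called gap in the gas phase the order is the same in the conductor-like model of acetonitrile for 108, the other way round for none and too close to call for 2; this pair is among those counted. Turning to a further pair of the class, the gap in the conductor-like model of acetonitrile is estimated as the gap in the gas phase, plus or minus 0.4 kcal/mol in eight cases of ten; a single barrier moves no further here than a gap: 0.2 kcal/mol in the median against 0.2 kcal/mol; none of these numbers says how accurate the continuum model is. This pair's gap moves by 0.2 kcal/mol, within the allowance of 0.4 kcal/mol; the order of the two holds, with the tert-butoxy member the lower in the gas phase as in the conductor-like model of acetonitrile.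

How often such an estimate holds was counted on some computed cases of the class; for further cases it may hold less often.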